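Question: for the cycloaddition `Cl[C:6]([CH:4]=[CH2:3])=[CH2:8].CO/[CH:2]=[CH:7]/C=O>>CO[C@@H:2]1[CH2:8][C:6](Cl)=[CH:4][CH2:3][C@H:7]1C=O`, how far does the computed barrier depend on the level of theory at which the energy is evaluated?

Start with the structures as drawn. The diene `Cl[C:6]([CH:4]=[CH2:3])=[CH2:8]` carries a chlorine atom on C6, an inner carbon of the four-carbon chain; its two ends, C3 and C8, are unsubstituted methylene groups. The other reactant `CO/[CH:2]=[CH:7]/C=O` has one carbon-carbon double bond, C7-C2. C2 bears a methoxy group and C7 bears an aldehyde group. In the product `CO[C@@H:2]1[CH2:8][C:6](Cl)=[CH:4][CH2:3][C@H:7]1C=O` the chlorine still stands on C6, and the methoxy and aldehyde groups sit on neighbouring ring carbons.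

Which bonds must change follows from comparing the two sides. C3-C7 forms and C8-C2 forms, so a carbocycle closes. C3-C4 drops to a single bond, C6-C8 drops to a single bond, and C7-C2 drops to a single bond. C4-C6 rises to a double bond. At the saddle point the reacting atoms form a ring of six atoms, with the diene s-cis and the approach endo. The saddle point and the minima on both sides were optimised at B3LYP-D3(BJ)/def2-SVP in the gas phase; the two remaining levels are single points on those geometries.

Three things are open. What does a change of level do to the height of this saddle point? In which direction does each shift go? How high is the barrier at each level?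

A convention is needed before any energy: unless something else is named, an energy here is an electronic energy at B3LYP-D3(BJ)/def2-SVP in the gas phase, and a barrier is counted from the separated molecules.

The shifts come before the barriers, beginning with the level that keeps the same family of functional. Set against B3LYP-D3(BJ)/def2-SVP, B3LYP/6-31G(d)//B3LYP-D3(BJ)/def2-SVP raises the barrier, counted from the separated molecules, by 9.6 kcal/mol, both in electronic energy in the gas phase (this shift includes the effect of dropping the dispersion correction). For the other single-point level, set against B3LYP-D3(BJ)/def2-SVP, PBE0-D3(BJ)/def2-TZVP//B3LYP-D3(BJ)/def2-SVP raises the barrier, counted from the separated molecules, by 1.4 kcal/mol, both in electronic energy in the gas phase.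

Now the barriers themselves, in the same order of levels. The geometry's own level yields a barrier in electronic energy above the separated molecules at B3LYP-D3(BJ)/def2-SVP in the gas phase that comes to 18.3 kcal/mol. The next single point has a barrier in electronic energy above the separated molecules at B3LYP/6-31G(d)//B3LYP-D3(BJ)/def2-SVP in the gas phase that comes to 27.9 kcal/mol. The remaining single point comes out with a barrier in electronic energy above the separated molecules at PBE0-D3(BJ)/def2-TZVP//B3LYP-D3(BJ)/def2-SVP in the gas phase that comes to 19.7 kcal/mol.

The reaction energies close the answer, again level by level. For the geometry's own level the calculation finds a -36.8 kcal/mol reaction energy in electronic energy between the separate, relaxed molecules of the two sides at B3LYP-D3(BJ)/def2-SVP in the gas phase. Next stands a -29.8 kcal/mol reaction energy in electronic energy between the separate, relaxed molecules of the two sides at B3LYP/6-31G(d)//B3LYP-D3(BJ)/def2-SVP in the gas phase. The list ends with a -40.0 kcal/mol reaction energy in electronic energy between the separate, relaxed molecules of the two sides at PBE0-D3(BJ)/def2-TZVP//B3LYP-D3(BJ)/def2-SVP in the gas phase.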